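For the step `[O:6]=[CH2:9].C=[C:3](C)[CH:1](N)[NH2:7]>>C=[C:3](C)[CH2:9][OH:6].[H]/[N:7]=[CH:1]\N`, which bonds change, and how far and which way is its barrier corrected? The bonds change in a ring of six reacting atoms at the saddle point: C9 and O6 from one molecule, C3, C1, N7 and H7 from the other. A class here gathers steps in which the same bonds change; in this step a carbon-carbon bond forms, a hydrogen-oxygen bond forms, a carbon-carbon bond breaks, a hydrogen-nitrogen bond breaks, a carbon-nitrogen single bond becomes a double bond and a carbon-oxygen double bond becomes a single bond; its fellow members are steps that start from two molecules, from a public data set, recomputed here. For the class it counts which bonds change and which of them share an atom, nothing else in the molecules; no member has more than 10 non-hydrogen atoms.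

The two molecules are formaldehyde, `[CH2:9]=[O:6]`, and the geminal diamine `C=[C:3](C)[CH:1](N)[NH2:7]`. In formaldehyde, C9 carries two hydrogens and a double bond to O6. In the diamine, C1 carries one hydrogen, an amino group, the amino nitrogen N7 and the alkene carbon C3. H7 is one of the two hydrogens on N7. C3 carries a methyl group and a double bond to a terminal methylene group. The step joins the two molecules at C9 and C3: C9-C3 forms and C3-C1 breaks. O6-H7 forms and H7-N7 breaks. C1-N7 rises to a double bond, and C9-O6 drops to a single bond. Two molecules result: the allylic alcohol `C=[C:3](C)[CH2:9][OH:6]`, in which C9 bears C3 and a hydroxyl group made of O6 and the former H7, and formamidine `[H]/[N:7]=[CH:1]\N`, in which N7 bears one hydrogen and a double bond to C1.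

The two barriers are taken from the separated molecules; one level serves throughout, B3LYP-D3(BJ)/def2-SVP, for geometries and harmonic frequencies too; free energies are for ideal gases at 1 atm each, 298.15 K; in this class two molecules meet at the saddle point. A Gibbs free energy of activation adds to the electronic barrier the changes in zero-point energy, thermal enthalpy and, times minus the temperature, entropy. This step has an electronic barrier of 36.7 kcal/mol; in free energy it stands at 48.1 kcal/mol: a correction of +11.4 kcal/mol. By itself the entropy term is +11.9 kcal/mol: two molecules that moved freely are one unit at the saddle point, and that motion is now vibration. 92 of this class's steps give a median correction of +11.3 kcal/mol; their middle four fifths span +9.6 kcal/mol to +12.6 kcal/mol; the step told here lies inside that range. Adding 11.3 kcal/mol to the electronic barrier of each of these steps gave the one in free energy to within 1.7 kcal/mol in at least four cases in five: the margin to keep. Tried on this step: 36.7 kcal/mol and 11.3 kcal/mol add up to 48.0 kcal/mol; the calculation gives 48.1 kcal/mol: 0.1 kcal/mol off, inside the margin. With the geometries unchanged, a better level, ωB97M-V/def2-TZVP, gives this step an electronic barrier of 47.6 kcal/mol.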